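`COC(=O)C[N:9]=[N+:1]=[N-:7].CCS(=O)(=O)[C:8]#[N:6]`

N9 of the azide carries a methylene group, and that methylene carries the methyl ester group. N7 is the open end of the azide, with N1 between it and N9. C8 of the nitrile carries the ethylsulfonyl group through its sulfur atom, and N6 is the open end of the triple bond. The step as drawn is `COC(=O)C[N:9]=[N+:1]=[N-:7].CCS(=O)(=O)[C:8]#[N:6]>>CCS(=O)(=O)[c:8]1[n:9](CC(=O)OC)[n:1][n:7][n:6]1`.

The step drawn here, read from left to right, is a 1,3-dipolar cycloaddition of an organic azide to a nitrile.

What has to happen between the two sides? Two bonds form, N9-C8 and N7-N6. The product holds a ring of five atoms, and it runs from C8 to N9, N1, N7, N6 and back to C8. Four of the five ring atoms are nitrogen. The ester arm stays on N9 and the ethylsulfonyl group stays on C8.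

Where do the energies of this step come from? The saddle point and the minima on both sides were optimised at B3LYP-D3(BJ)/def2-SVP in the gas phase. Every other level here is a single point on those structures.

So how high is the barrier at the level of the geometry itself? What follows is electronic energy at B3LYP-D3(BJ)/def2-SVP in the gas phase wherever nothing else is named, with each barrier counted from the separated molecules. To close the ring, the two molecules have to pass a barrier in electronic energy above the separated molecules at B3LYP-D3(BJ)/def2-SVP in the gas phase that comes to 4.0 kcal/mol.

What do the other levels give for this same saddle point? Take the basis sets one after the other, and then the other functional. The first single point returns a barrier in electronic energy above the separated molecules at B3LYP-D3(BJ)/6-31G(d)//B3LYP-D3(BJ)/def2-SVP in the gas phase that comes to 5.8 kcal/mol. The second basis set gives a barrier in electronic energy above the separated molecules at B3LYP-D3(BJ)/def2-TZVP//B3LYP-D3(BJ)/def2-SVP in the gas phase that comes to 12.0 kcal/mol. The other functional comes with a barrier in electronic energy above the separated molecules at ωB97X-D/def2-TZVP//B3LYP-D3(BJ)/def2-SVP in the gas phase that comes to 16.3 kcal/mol.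

Now the reaction energies, level by level, from the azide and the nitrile to the ring. The geometry's own level has a reaction energy in electronic energy between the separate, relaxed molecules of the two sides at B3LYP-D3(BJ)/def2-SVP in the gas phase that comes to -45.7 kcal/mol. In the same order as the barriers, the next entry is a reaction energy in electronic energy between the separate, relaxed molecules of the two sides at B3LYP-D3(BJ)/6-31G(d)//B3LYP-D3(BJ)/def2-SVP in the gas phase that comes to -45.6 kcal/mol. The second basis set gives a reaction energy in electronic energy between the separate, relaxed molecules of the two sides at B3LYP-D3(BJ)/def2-TZVP//B3LYP-D3(BJ)/def2-SVP in the gas phase that comes to -35.5 kcal/mol. The other functional comes with a reaction energy in electronic energy between the separate, relaxed molecules of the two sides at ωB97X-D/def2-TZVP//B3LYP-D3(BJ)/def2-SVP in the gas phase that comes to -41.1 kcal/mol.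

How large is the shift in the barrier at each of these levels, set against the level of the geometry? Starting with the first single point, in electronic energy in the gas phase, the change from B3LYP-D3(BJ)/def2-SVP to B3LYP-D3(BJ)/6-31G(d)//B3LYP-D3(BJ)/def2-SVP raises the barrier, counted from the separated molecules, by 1.8 kcal/mol. Turning to the second basis set, in electronic energy in the gas phase, the change from B3LYP-D3(BJ)/def2-SVP to B3LYP-D3(BJ)/def2-TZVP//B3LYP-D3(BJ)/def2-SVP raises the barrier, counted from the separated molecules, by 8.0 kcal/mol. For the other functional, in electronic energy in the gas phase, the change from B3LYP-D3(BJ)/def2-SVP to ωB97X-D/def2-TZVP//B3LYP-D3(BJ)/def2-SVP raises the barrier, counted from the separated molecules, by 12.3 kcal/mol.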